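`[CoH:5]<-1(<-[C-]#[O+])(<-[C-:1]#[O+])(<-[CH:6](=[CH2:2]1)c1c(-c2c(nc(N)nc2)C2CC2)ccnc1)<-[P:3](c1ccccc1)(c1ccccc1)c1ccccc1`

Sitting next to Co5 are a hydride, H5, and an alkene, C6-C2, held side-on. Those are the atoms to watch, and the other ligands keep them company. Here is the step: `[CoH:5]<-1(<-[C-]#[O+])(<-[C-:1]#[O+])(<-[CH:6](=[CH2:2]1)c1c(-c2c(nc(N)nc2)C2CC2)ccnc1)<-[P:3](c1ccccc1)(c1ccccc1)c1ccccc1>>[Co:5]([CH2:2][CH2:6]c1cnccc1-c1c(C2CC2)nc(N)nc1)(<-[C-:1]#[O+])(<-[C-]#[O+])<-[P:3](c1ccccc1)(c1ccccc1)c1ccccc1`. In the starting complex Co5 holds triphenylphosphine and two carbon monoxide ligands. The phosphorus is P3, and the carbonyl I track is the one whose carbon is C1. C2 is the methylene end of the alkene, and C6 is the end bearing a pyridine ring. That ring carries a pyrimidine ring, which in turn bears a cyclopropyl group and an amino group. In the final drawing C2 is bonded to Co5 as an alkyl carbon, and the phosphine and the carbonyls stay on the metal.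

What happens here is a hydride shift from cobalt to the inner carbon of a bound alkene. C6-H5 forms while Co5-H5 and Co5-C6 turn into an agostic contact. Both geometries and energies rest on OrbMol v2 (a neural network potential); OrbMol v2 was fitted to ωB97M-V/def2-TZVPD, and a small network trained at this level on like steps corrected energies and geometries alike.

The drawing leaves several things open, so here are my questions. How does the alkene sit against the hydride at the start? The alkene starts lined up with the bond from Co5 to H5. How are the ligands placed on the metal? On Co5, P3 starts opposite H5, and at the end it still stands opposite H5. How many arrangements went in? One arrangement of the ligands was computed. Which spin state applies? The complex was computed as a singlet throughout. What happens to the hydrogen at the end? At the end H5 and C6 are held by Co5 in an agostic contact that is not drawn. What about the rest of the molecule? No other reactive group of the molecule was examined.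

Now the shape at each point. Start on the metal side. Co5-H5 passes from 1.47 Å in the reactant form to 1.49 Å in the transition state and to 1.60 Å in the product form. Co5-C6 passes from 2.19 Å in the reactant form to 2.12 Å in the transition state and to 2.14 Å in the product form. Now the alkene itself. C6-C2 runs from 1.37 Å in the reactant form to 1.41 Å at the transition state and to 1.47 Å in the product form. Then the new bond. At the saddle point C6-H5 is 1.60 Å, in the product form 1.25 Å. Then the far end of the alkene. Co5-C2 is 2.06 Å at the saddle and 1.97 Å in the product form, and at the saddle point the angle C2-Co5-H5 comes to 87°. Last, the ligands. Co5-C1 stands at 1.80 Å in the transition structure, against 1.76 Å in the reactant form and 1.82 Å in the product form. In the reactant form Co5-P3 is 2.19 Å, at the transition state 2.17 Å, in the product form 2.14 Å.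

Now the energies, the part I want to remember. Energies are gas-phase electronic energy, measured from the starting form. The forward climb is a 4.2 kcal/mol barrier. One initial conformer underlies the barrier. Counted from the start, the final form is 1.9 kcal/mol higher. The final form then faces a barrier of 2.3 kcal/mol for the way back. In one direction, forward or back, the barrier is near the method's error. Zero-point energy is left out of the electronic energies, and a hydrogen moves in this step. The calculation did not choose which carbon ends on cobalt; the drawing set it.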